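Start with what sits around the reacting atoms. In `CC(=O)[CH:3]=[N+:2]=[N-:6]` the carbon C3 carries one hydrogen and the acetyl group, and it is joined to N2, which is joined to the terminal N6. As drawn, N2 has the positive formal charge and N6 the negative one. In `CC/[CH:4]=[CH:9]/C` the two alkene carbons are C4 and C9. C4 bears the ethyl group, C9 bears a methyl group, and the two groups are trans across the double bond.

The product is `CC[C@H:4]1[N:6]=[N:2][C@H:3](C(C)=O)[C@@H:9]1C`. Reading it against the starting materials, two bonds form: C3-C9 is a new bond, and N6-C4 is a new bond. C3-N2 drops to a single bond, and so does C9-C4. That leaves a drawn ring of five members, with the acetyl-bearing carbon next to the methyl-bearing one and the ethyl-bearing carbon next to nitrogen. At the saddle point the reacting atoms form a ring of five atoms, and the acetyl carbonyl group is s-trans to the C3-N2 bond. The saddle point and the minima on both sides were optimised at B3LYP-D3(BJ)/def2-SVP in the gas phase; each further level is a single point on those geometries.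

Questions to keep open for myself. How high is the barrier at the geometry's own level? What does each change of level do to it, and by how much? What happens to the reaction energy?

Convention for these notes: energies are given in electronic energy at B3LYP-D3(BJ)/def2-SVP in the gas phase, unless something else is named, and a barrier is counted from the separated molecules.

Shifts come ahead of the absolute values, taking the levels one name after another. In electronic energy in the gas phase, the change from B3LYP-D3(BJ)/def2-SVP to B3LYP/6-31G(d)//B3LYP-D3(BJ)/def2-SVP raises the barrier, counted from the separated molecules, by 7.6 kcal/mol. In electronic energy in the gas phase, the change from B3LYP-D3(BJ)/def2-SVP to M06-2X/6-311+G(d,p)//B3LYP-D3(BJ)/def2-SVP raises the barrier, counted from the separated molecules, by 3.1 kcal/mol. In electronic energy in the gas phase, the change from B3LYP-D3(BJ)/def2-SVP to ωB97X-D/def2-SVP//B3LYP-D3(BJ)/def2-SVP raises the barrier, counted from the separated molecules, by 3.1 kcal/mol.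

Now the barriers themselves, same order of levels: with the saddle point and the minima on both sides kept as optimised at B3LYP-D3(BJ)/def2-SVP, the barrier in electronic energy above the separated molecules in the gas phase comes to 16.4 kcal/mol at B3LYP-D3(BJ)/def2-SVP, 24.0 kcal/mol at B3LYP/6-31G(d), 19.5 kcal/mol at M06-2X/6-311+G(d,p) and 19.5 kcal/mol at ωB97X-D/def2-SVP.

Reaction energies get their own paragraph. For the geometry's own level I note a -25.1 kcal/mol reaction energy in electronic energy between the separate, relaxed molecules of the two sides at B3LYP-D3(BJ)/def2-SVP in the gas phase. The next entry is a -19.6 kcal/mol reaction energy in electronic energy between the separate, relaxed molecules of the two sides at B3LYP/6-31G(d)//B3LYP-D3(BJ)/def2-SVP in the gas phase. Then comes a -31.1 kcal/mol reaction energy in electronic energy between the separate, relaxed molecules of the two sides at M06-2X/6-311+G(d,p)//B3LYP-D3(BJ)/def2-SVP in the gas phase. The remaining single point yields a -33.5 kcal/mol reaction energy in electronic energy between the separate, relaxed molecules of the two sides at ωB97X-D/def2-SVP//B3LYP-D3(BJ)/def2-SVP in the gas phase.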